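Two bonds must break and two must form, and the reaction as drawn names them: `CCC[CH2:6][OH:7].C1COC([CH:9]=[O:2])O1>>CCC[CH:6]=[O:7].C1COC([CH2:9][OH:2])O1`. H6-C6 and O7-H7 break; H6-C9 and H7-O2 form. H6 passes from C6 to C9, and H7 passes from O7 to O2. C6-O7 rises to a double bond, and C9-O2 drops to a single bond. The five-membered ring on C9 stays as drawn on both sides.

The step drawn here, read from left to right, is an uncatalysed transfer of two hydrogens from an alcohol to a carbonyl group.

A sceptic wants two things settled before trusting any number. How high is the saddle point between these two ends? And when somebody quotes that height, what kind of energy is meant, and what serves as the zero?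

The convention has to be fixed for this: energies are given in electronic energy at ωB97M-V/def2-TZVP//B3LYP-D3(BJ)/def2-SVP in the gas phase and a barrier is counted from the separated molecules, unless something else is named. Under it, the step faces a 23.4 kcal/mol barrier above the separated molecules, in electronic energy at ωB97M-V/def2-TZVP//B3LYP-D3(BJ)/def2-SVP in the gas phase.

Is that number the barrier, then? The vibrations of the molecules have yet to be considered. Zero-point energy is the vibrational energy that a molecule keeps even in its lowest quantum state. With that term included, the saddle point lies at a 20.8 kcal/mol barrier above the separated molecules, in electronic energy with zero-point energy at ωB97M-V/def2-TZVP//B3LYP-D3(BJ)/def2-SVP in the gas phase.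

What does enthalpy make of the same saddle point? The step faces a 20.0 kcal/mol barrier above the separated molecules, in enthalpy at ωB97M-V/def2-TZVP//B3LYP-D3(BJ)/def2-SVP in the gas phase.

And free energy? Here the calculation places the saddle point at a 33.8 kcal/mol barrier above the separated molecules, in free energy (harmonic, 1 atm) at ωB97M-V/def2-TZVP//B3LYP-D3(BJ)/def2-SVP in the gas phase. Does another treatment of the vibrations move it? The treatment after Grimme brings a 34.5 kcal/mol barrier above the separated molecules, in free energy (low modes after Grimme, 1 atm) at ωB97M-V/def2-TZVP//B3LYP-D3(BJ)/def2-SVP in the gas phase.

One question remains open: what does the standard state do? With harmonic low modes, the other standard state brings a 31.9 kcal/mol barrier above the separated molecules, in free energy (harmonic, 1 M) at ωB97M-V/def2-TZVP//B3LYP-D3(BJ)/def2-SVP in the gas phase. With the treatment after Grimme, the saddle point lies at a 32.6 kcal/mol barrier above the separated molecules, in free energy (low modes after Grimme, 1 M) at ωB97M-V/def2-TZVP//B3LYP-D3(BJ)/def2-SVP in the gas phase.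

Where does the step lead? The step ends with a reaction energy of -7.0 kcal/mol between the minima at the two ends of the path, in electronic energy at ωB97M-V/def2-TZVP//B3LYP-D3(BJ)/def2-SVP in the gas phase. The calculation also gives a reaction energy of -8.1 kcal/mol between the minima at the two ends of the path, in electronic energy at B3LYP-D3(BJ)/def2-SVP in the gas phase.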